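Two molecules stand on the left of the arrow, and the groups on their reacting atoms can be read straight off the drawing: `c1ccc([C:1]#[N+:9][S-:6])cc1.c1cncc(C[C:4]#[CH:5])c1>>c1ccc(-[c:1]2[n:9][s:6][cH:5][c:4]2Cc2cccnc2)cc1`. In `c1ccc([C:1]#[N+:9][S-:6])cc1` a phenyl ring sits on C1, and C1 is joined by a triple bond to N9, which carries a formal positive charge. S6 is bound to N9 and carries a formal negative charge. In `c1cncc(C[C:4]#[CH:5])c1` the triple bond lies between C4 and C5. C5 is the terminal carbon and bears one hydrogen. C4 bears a methylene group, and that methylene group links it to a pyridine ring.

Reading across the arrow, two bonds form: C1-C4 and S6-C5. The new ring in the product has five members, with nitrogen and sulfur side by side, and it carries the phenyl ring and the methylene-linked pyridine ring on neighbouring carbons. C1-N9 and C4-C5, triple bonds on the left of the arrow, are ring bonds on the right. The step drawn here, read from left to right, is a 1,3-dipolar cycloaddition of a nitrile sulfide to an alkyne.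

Following this step along its path takes two conventions. Unless something else is named, an energy here is an electronic energy at B3LYP-D3(BJ)/def2-SVP in the gas phase and a barrier is counted from the complex of the two partners. Alongside that, the bond orders are of Wiberg's kind, in the IAO basis.

Where does the transition state lie? The transition state lies at 26% of the stretch of the path in which the bonds change.

The atoms to look at in this part of the path are C1 and C4, and S6 and C5. Once 25% of the stretch of the path in which the bonds change lies behind, the electronic energy at B3LYP-D3(BJ)/def2-SVP in the gas phase has come to 16.9 kcal/mol above the complex of the two partners; C1-C4 measures 2.36 Å (bond order 0.22), S6-C5 measures 2.63 Å (0.26).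

How far have the forming bonds come at the transition state, in bond order? The two forming bonds have made 21% of their change in bond order at the transition state, on average: by that measure (under 40% early, over 60% late) it is early; where it lies on the way, in per cent of the stretch, is another measure.

How high does the transition state stand? The calculation finds a barrier of 16.9 kcal/mol at B3LYP-D3(BJ)/def2-SVP in the gas phase, in electronic energy, above the complex of the two partners, and beside it stands a barrier of 19.1 kcal/mol at ωB97M-V/def2-TZVP//B3LYP-D3(BJ)/def2-SVP in the gas phase, in electronic energy, above the complex of the two partners.

The path runs in one stage.

Then the eye goes back to C1-C4 and S6-C5, the two bonds that the new ring needs. Once 73% of the stretch of the path in which the bonds change lies behind, the electronic energy at B3LYP-D3(BJ)/def2-SVP in the gas phase has come to 27.3 kcal/mol below the complex of the two partners; C1-C4 measures 1.64 Å (bond order 0.98), S6-C5 measures 2.20 Å (0.90).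

The path goes on beyond the point at 73% of that stretch: the energy there is still 39.1 kcal/mol above the minimum at the product end of the path. The step as a whole has a -66.4 kcal/mol reaction energy at B3LYP-D3(BJ)/def2-SVP in the gas phase, in electronic energy, between the minima at the two ends of the path. This step's reaction energy is better taken from ωB97M-V/def2-TZVP, which on the same geometries gives -75.3 kcal/mol.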